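Which groups sit on the reacting atoms of `C[Si:1](C)(C)[CH2:5][C:6](Oc1ccccc1)=[O:2]>>C[Si:1](C)(C)[O:2][C:6](Oc1ccccc1)=[CH2:5]`? On the left, Si1 bears three methyl groups and C5, a methylene carbon. C5 is joined to C6, the carbonyl carbon of a phenyl ester. C6 bears O2 as its doubly bonded oxygen and, as its third neighbour, the oxygen of the phenoxy group. The path from Si1 to O2 runs through C5 and C6.

What has changed on the right? Si1 still bears its three methyl groups, but its fourth bond now goes to O2, and C5 is a terminal methylene doubly bonded to C6. So the trimethylsilyl group has moved from carbon to oxygen, across C6. Si1-O2 forms and Si1-C5 breaks. C5-C6 rises to a double bond, and C6-O2 drops to a single bond.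

What stays as it was? The methyl groups stay on Si1, the phenoxy group stays on C6, and its ring is untouched. C5 keeps both of its hydrogens, so no hydrogen changes its place. No atom joins or leaves: the two structures are isomers, and the whole change lies in four bonds among Si1, O2, C5 and C6.

How high is the saddle point that joins these two structures?

No structure was relaxed in a solvent: each number there rests on single points at the gas-phase geometries and is set against the gas phase; energies are electronic, at B3LYP-D3(BJ)/def2-SVP, the barrier counted from the minimum at the reactant end of the path; 0.5 kcal/mol or less counts as about the same.

For the passage of Si1 from C5 to O2 the calculation finds a barrier of 40.4 kcal/mol in the gas phase.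

Si1 exchanges C5 for O2 as its fourth neighbour.

In acetonitrile the conductor-like model raises the barrier by 1.8 kcal/mol and SMD raises it by 1.6 kcal/mol.

In toluene the conductor-like model raises the barrier by 1.0 kcal/mol and SMD raises it by 0.9 kcal/mol.

C6 has three neighbours on both sides of the arrow: C5, O2 and the phenoxy oxygen.

Acetonitrile leaves the barrier 0.8 kcal/mol above where toluene leaves it, both in the conductor-like model.

By charge is meant the IAO charge.

The labelled atoms are Si1, the silicon of the trimethylsilyl group, O2, the carbonyl oxygen, C5, the methylene carbon, and C6, the carbonyl carbon; at them Si1-O2 forms, Si1-C5 breaks, C5-C6 rises to a double bond and C6-O2 drops to a single bond.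

At the transition state the labelled atoms bear 0.11 e more charge, signs aside, than at the reactant end of the path.

Of every 100 steps computed alike whose labelled atoms bear over 0.10 e more charge, signs aside, at the transition state, acetonitrile in the conductor-like model lowers the barrier in 64, leaves it about the same in 20 and raises it in 16: this step is one of the 16 with the higher barrier; in SMD acetonitrile raises this step's barrier.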